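`O[c:8]1[cH:4]cc[nH:3]1`

I start with the bonds. C8-H4 forms. C4-H4 breaks. That is a hydrogen moving from one ring carbon to its neighbour.

I read the reactant, `O[c:8]1[cH:4]cc[nH:3]1`. C8 carries the hydroxyl group and is bonded to N3 and to C4. C4 carries H4. The ring as drawn has five members.

Now the product, `O[C@@H:8]1[C-:4]=C[CH+][NH:3]1`. C8 holds the former H4 beside the hydroxyl group and has four single bonds. C4 has no hydrogen and is drawn with a negative charge. The carbon on the other side of N3 is drawn with a positive charge. The product is neutral with separated formal charges.

At the saddle point H4 sits between the two carbons, so C8, C4 and H4 form a three-membered ring of reacting atoms. N3 is outside that ring, attached to C8.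

How high is the barrier for such a shift? And how does the number differ from one level to another when the structures stay as they were optimised?

I need a convention before any energy. Here the level is B3LYP-D3(BJ)/def2-SVP in the gas phase and the energies are given in electronic energy, unless something else is named; a barrier is counted from the minimum at the reactant end of the path.

I take the geometry's own level as my reference. The calculation finds a barrier in electronic energy above the minimum at the reactant end of the path at B3LYP-D3(BJ)/def2-SVP in the gas phase that comes to 74.9 kcal/mol. For the other end of the path I note a reaction energy in electronic energy between the minima at the two ends of the path at B3LYP-D3(BJ)/def2-SVP in the gas phase that comes to 68.2 kcal/mol.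

Next I take away the dispersion term and keep the basis set. The single points yield a barrier in electronic energy above the minimum at the reactant end of the path at B3LYP/def2-SVP//B3LYP-D3(BJ)/def2-SVP in the gas phase that comes to 75.0 kcal/mol. As for the shift, in electronic energy in the gas phase, the change from B3LYP-D3(BJ)/def2-SVP to B3LYP/def2-SVP//B3LYP-D3(BJ)/def2-SVP moves the barrier, counted from the minimum at the reactant end of the path, by 0.0 kcal/mol, which counts as about the same. The reaction side comes as a reaction energy in electronic energy between the minima at the two ends of the path at B3LYP/def2-SVP//B3LYP-D3(BJ)/def2-SVP in the gas phase that comes to 68.3 kcal/mol.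

Now another level, with another basis set. I get a barrier in electronic energy above the minimum at the reactant end of the path at M06-2X/def2-TZVP//B3LYP-D3(BJ)/def2-SVP in the gas phase that comes to 73.8 kcal/mol. Against my reference, in electronic energy in the gas phase, the change from B3LYP-D3(BJ)/def2-SVP to M06-2X/def2-TZVP//B3LYP-D3(BJ)/def2-SVP lowers the barrier, counted from the minimum at the reactant end of the path, by 1.1 kcal/mol. Beside it stands a reaction energy in electronic energy between the minima at the two ends of the path at M06-2X/def2-TZVP//B3LYP-D3(BJ)/def2-SVP in the gas phase that comes to 67.5 kcal/mol.

One level remains. What does it say of the same saddle point? It returns a barrier in electronic energy above the minimum at the reactant end of the path at ωB97M-V/def2-TZVP//B3LYP-D3(BJ)/def2-SVP in the gas phase that comes to 71.2 kcal/mol. With it comes a reaction energy in electronic energy between the minima at the two ends of the path at ωB97M-V/def2-TZVP//B3LYP-D3(BJ)/def2-SVP in the gas phase that comes to 64.3 kcal/mol. For the shift, in electronic energy in the gas phase, the change from B3LYP-D3(BJ)/def2-SVP to ωB97M-V/def2-TZVP//B3LYP-D3(BJ)/def2-SVP lowers the barrier, counted from the minimum at the reactant end of the path, by 3.7 kcal/mol.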